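`N[CH:7]=[O:3].CN/[C:1]([OH:9])=[CH:4]/C`

C7-C4 and O3-H9 have to be made and O9-H9 has to be broken in `N[CH:7]=[O:3].CN/[C:1]([OH:9])=[CH:4]/C>>CN[C:1](=[O:9])[CH:4](C)[CH:7](N)[OH:3]`. Read from the left of the arrow, the molecule that holds C7 carries an amino group on that carbon and a double bond from C7 to O3. The other molecule holds a double bond between C1 and C4. C1 bears a methylamino group and the hydroxyl group O9-H9, and C4 bears a methyl group and one hydrogen. In the structure on the right of the arrow, C4 is bonded to C1, to C7, to its methyl group and to its hydrogen. C7 now bears the amino group, a hydroxyl group made of O3 and the former H9, and one hydrogen of its own. C1 carries the methylamino group and a double bond to O9. H9 has therefore moved from O9 to O3, and the new carbon-carbon bond joins the two molecules into one. Three drawn bonds change their order with this: C4-C1 drops to a single bond, C1-O9 rises to a double bond and C7-O3 drops to a single bond.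

The drawn changes link C7 to C4, C4 to C1, C1 to O9, O9 to H9, H9 to O3 and O3 back to C7. In the calculation these reacting atoms form a ring of six atoms at the transition state. What the drawn structures leave open is the path between them.

For the energies that come next, barriers are counted from the complex of the two partners; unless something else is named they are given in electronic energy, in the gas phase, at B3LYP-D3(BJ)/def2-SVP. For the bonds, the bond orders are of Wiberg's kind, in the IAO basis. Three bonds carry the account: C7-C4, O3-H9 and O9-H9. For these, at 24% of the stretch of the path in which the bonds change the electronic energy at B3LYP-D3(BJ)/def2-SVP in the gas phase is 10.1 kcal/mol above the complex of the two partners, with C7-C4 at 2.40 Å (bond order 0.16), O3-H9 at 1.50 Å (0.19), O9-H9 at 1.02 Å (0.67).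

Where does the transition state lie? The transition state lies at 46% of the stretch of the path in which the bonds change, and judged by how far the bond changes have come, the transition state is central. How high does that saddle point stand? The calculation returns a barrier in electronic energy above the complex of the two partners at B3LYP-D3(BJ)/def2-SVP in the gas phase that comes to 15.3 kcal/mol. Beside it stands a barrier in electronic energy above the complex of the two partners at ωB97M-V/def2-TZVP//B3LYP-D3(BJ)/def2-SVP in the gas phase that comes to 19.3 kcal/mol.

How do the two bonds to H9 stand against each other at the transition state? O3-H9 and O9-H9 are about equally far along at the transition state. Do O3-H9 and O9-H9 change together or one after the other? Along the path O3-H9 and O9-H9 change together. Along the path the bonds change in one stage.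

Looking again at C7-C4, O3-H9 and O9-H9, the calculation finds that at 98% of the stretch of the path in which the bonds change the electronic energy at B3LYP-D3(BJ)/def2-SVP in the gas phase is 4.6 kcal/mol below the complex of the two partners, with C7-C4 at 1.66 Å (bond order 0.87), O3-H9 at 0.99 Å (0.75), O9-H9 at 1.65 Å (0.12). The point at 98% of that stretch is not the path's end: its energy stands 5.5 kcal/mol above the minimum at the product end of the path. For the step the calculation gives a -10.1 kcal/mol reaction energy in electronic energy between the minima at the two ends of the path at B3LYP-D3(BJ)/def2-SVP in the gas phase.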